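What does the transition state of this step look like, and how high is its barrier: `c12ccccc2-c2n(c3c(ccc(C(O)=O)c3)c2C2CCCCC2)C[C@@H]([N:6](CCC[CH2:5][Br:9])C)CO1>>[CH2:5]1[N+:6](C)([C@@H]2Cn3c(-c4c(OC2)cccc4)c(c2ccc(C(O)=O)cc32)C2CCCCC2)CCC1.[Br-:9]`?

Let us read the drawn reactant patiently. N6 bears three carbon groups: a methyl group, a ring carbon of the large fused framework, and a chain of four carbons. That chain ends at C5, a methylene carbon that also bears Br9. N6-C5 forms and C5-Br9 breaks. The product holds a new ring of five atoms, with a formal positive charge on N6 and bromide as a separate anion. The step is a ring closure in which an amine expels bromide from its own chain.

What would one expect from these structures? The forecaster reasoned from the structures alone that charge would separate between reactant and products. The forecaster expected that separation to raise the barrier. The forecaster argued that the short tether would bend the angle at C5 away from straight and cost some energy. The forecaster thought bromide would be a good leaving group and the amine a fairly strong nucleophile. The forecaster expected a late transition state because the carbon-bromine bond would have to stretch a long way before the developing ions gained electrostatic support. It reasoned that N6-C5 would be substantially developed there and would remain longer than in the product.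

Now for the geometry. The calculation sets C5-Br9 at 1.95 Å at the path's start beside N6-C5 at 1.51 Å at the path's end. The optimised saddle point has 1.97 Å for N6-C5 and 2.54 Å for C5-Br9 in the transition state. The forecast of 2.02 Å for N6-C5 came out 0.05 Å too long. The forecast of 2.55 Å for C5-Br9 proved 0.01 Å too long.

Next, how much of each bond is present in that structure? GFN2-xTB supplied the Wiberg bond orders. The saddle point carries a bond order of 0.37 for N6-C5 in the transition state beside a bond order of 0.51 for C5-Br9.

That leaves the energy. Structures and energies were computed with OrbMol v2 (a neural network potential). The scale is gas-phase electronic energy, from the minimum on the reactant side, where nothing else is named. For this ring closure the climb comes out as a barrier of 26.5 kcal/mol. The blind forecast of 26.0 kcal/mol for the barrier proved 0.5 kcal/mol too low. Last comes the balance of the step, with a reaction energy of -1.2 kcal/mol from start to end of the path, where the products remain together as an ion pair. A single initial conformer stands behind the barrier. The potential aims to copy ωB97M-V in def2-TZVPD.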